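Trust nothing yet; read the drawing. At the reactant end of the path every bond stands as the left side of this scheme has it: `[BH3-:5][NH3+:1].C[C:7](C)=[N:8]c1cc(F)cc(F)c1>>[BH2:5][NH2:1].C[CH:7](C)[NH:8]c1cc(F)cc(F)c1`. As drawn, from left to right, this step is a transfer of two hydrogens from an amine borane to an imine.

Now the atoms, one at a time. In the left partner, B5 carries H5 and two further hydrogens, N1 carries H1 and two further hydrogens, and B5 and N1 are bonded to each other, with a formal charge on each. In the other partner, C7 bears two methyl groups and is double-bonded to N8, and N8 bears a six-membered carbon ring with two fluorine atoms. On the right side of the scheme, each hydrogen has changed partner: H1 has passed from one nitrogen to the other, H5 from boron to carbon. So two bonds form, H1-N8 and H5-C7, and two break, H1-N1 and B5-H5. In the same step C7-N8 drops to a single bond.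

Numbers need terms. The level is B3LYP-D3(BJ)/def2-SVP in the gas phase and the energies are given in electronic energy, unless something else is named; a barrier is counted from the complex of the two partners. By bond order is meant the Wiberg bond order in the IAO basis, by charge the IAO charge.

How far does each of H1 and H5 lie from its old and its new partner? At 1% of the stretch of the path in which the bonds change the electronic energy at B3LYP-D3(BJ)/def2-SVP in the gas phase is 8.3 kcal/mol above the complex of the two partners, with H1-N8 at 1.70 Å (bond order 0.13), H5-C7 at 2.08 Å (0.04), H1-N1 at 1.05 Å (0.77), B5-H5 at 1.22 Å (0.92).

With H1 and H5 in mind, where does the transition state lie? The transition state comes at 37% of the stretch of the path in which the bonds change. How high does the energy stand for H1 and H5 at that point? The climb comes out as a barrier of 19.3 kcal/mol in electronic energy above the complex of the two partners at B3LYP-D3(BJ)/def2-SVP in the gas phase. Beside it stands a barrier of 23.6 kcal/mol in electronic energy above the complex of the two partners at ωB97M-V/def2-TZVP//B3LYP-D3(BJ)/def2-SVP in the gas phase. How much of the change in H1-N8, H5-C7, H1-N1 and B5-H5 has happened there? The four forming and breaking bonds have made 39% of their change in bond order at the transition state, on average: by that measure (under 40% early, over 60% late) it is early; where it lies on the way, in per cent of the stretch, is another measure.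

A sceptic checks the pairs. Does H1-N8 lead H5-C7 at that point? At the transition state, H1-N8 and H5-C7 are about equally far along. And does H1-N1 lead B5-H5 there? H1-N1 and B5-H5 are about equally far along at the transition state.

One saddle point settles little, so take the whole path. Do H1-N8 and H5-C7 change together or one after the other? Along the path H1-N8 and H5-C7 change together. And H1-N1 against H5-C7? Along the path H1-N1 and H5-C7 change together. Where does H1-N8 pass its midpoint? H1-N8 is half changed at 39% of the stretch of the path in which the bonds change. And H5-C7? H5-C7 is half changed at 43% of that stretch.

Now N8 and C7: how firmly do they hold H1 and H5 at the last point worth checking? At 96% of the stretch of the path in which the bonds change the electronic energy at B3LYP-D3(BJ)/def2-SVP in the gas phase is 8.0 kcal/mol below the complex of the two partners, with H1-N8 at 1.02 Å (bond order 0.88), H5-C7 at 1.12 Å (0.85), H1-N1 at 2.26 Å (0.02), B5-H5 at 1.86 Å (0.08). At 96% of that stretch the path is not yet at its end: the energy there lies 13.8 kcal/mol above the minimum at the product end of the path. The calculation gives a -21.8 kcal/mol reaction energy in electronic energy between the minima at the two ends of the path at B3LYP-D3(BJ)/def2-SVP in the gas phase.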